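`CC(C)C/[C:1](C)=[S+:5]/[O-:2].CC(=O)[C:4]#[CH:9]`

C1 carries a methyl group and an isobutyl group and is double-bonded to S5, which bears O2, with a formal plus charge on S5 and a formal minus charge on O2. In the other partner, C4 carries an acetyl group and C9 carries a hydrogen. The step as drawn is `CC(C)C/[C:1](C)=[S+:5]/[O-:2].CC(=O)[C:4]#[CH:9]>>CC(=O)[C:4]1=[CH:9][C@@:1](C)(CC(C)C)[S:5][O:2]1`. The step drawn here, read from left to right, is a 1,3-dipolar cycloaddition of a sulfine (a thiocarbonyl oxide) to an alkyne. Two bonds form, C1-C9 and O2-C4, while C1-S5 drops to a single bond and C9-C4 drops to a double bond. The product holds a five-membered ring of C1, C9, C4, O2 and S5, and C1 still bears the methyl and isobutyl groups.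

From these structures, the acetyl group should lower the alkyne orbitals and speed the addition. The forecaster judged the sulfine a reasonably reactive dipole because its carbon-sulfur pi bond was weak. The two alkyl groups on C1 and the bending of the linear alkyne should cost some energy. The forecaster concluded that the barrier would be moderate. For the overall energy, the forecaster reasoned that one carbon-carbon and one carbon-oxygen single bond would be gained at the cost of an alkyne pi bond and the weak carbon-sulfur pi bond. Discharging the dipole should add to the gain. The weak sulfur-oxygen single bond kept in the product should make the gain smaller than for dipoles that form strong bonds at both ends. The forecaster concluded that the step would still be strongly downhill.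

The next question is how high the climb is. What follows is electronic energy at ωB97M-V/def2-TZVP on geometries from B3LYP-D3(BJ)/def2-SVP in the gas phase wherever nothing else is named, with each barrier counted from the separated molecules. For this saddle point the calculation finds a barrier in electronic energy above the separated molecules at ωB97M-V/def2-TZVP//B3LYP-D3(BJ)/def2-SVP in the gas phase that comes to 20.8 kcal/mol. The blind forecast of 15.0 kcal/mol for the barrier in electronic energy above the separated molecules at ωB97M-V/def2-TZVP//B3LYP-D3(BJ)/def2-SVP in the gas phase came out 5.8 kcal/mol too low.

Four other levels use the same geometries. On the geometries optimised at B3LYP-D3(BJ)/def2-SVP, the saddle point's and those of the minima on both sides, the barrier in electronic energy above the separated molecules in the gas phase comes to 10.0 kcal/mol at B3LYP-D3(BJ)/def2-SVP, 9.5 kcal/mol at B3LYP-D3(BJ)/6-31G(d), 16.0 kcal/mol at M06-2X/6-311+G(d,p), 23.7 kcal/mol at ωB97X-D/def2-TZVP and 20.8 kcal/mol at ωB97M-V/def2-TZVP. Each shift below starts from the level of the geometries. Going from B3LYP-D3(BJ)/def2-SVP to B3LYP-D3(BJ)/6-31G(d)//B3LYP-D3(BJ)/def2-SVP, in electronic energy in the gas phase, moves the barrier, counted from the separated molecules, by 0.5 kcal/mol, which counts as about the same. Going from B3LYP-D3(BJ)/def2-SVP to M06-2X/6-311+G(d,p)//B3LYP-D3(BJ)/def2-SVP, in electronic energy in the gas phase, raises the barrier, counted from the separated molecules, by 6.0 kcal/mol. Going from B3LYP-D3(BJ)/def2-SVP to ωB97X-D/def2-TZVP//B3LYP-D3(BJ)/def2-SVP, in electronic energy in the gas phase, raises the barrier, counted from the separated molecules, by 13.7 kcal/mol.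

The continuum media come last. Going from the gas phase to a conductor-like polarizable continuum model of toluene at B3LYP-D3(BJ)/def2-SVP, in electronic energy, raises the barrier, counted from the separated molecules, by 1.4 kcal/mol, and going from the gas phase to the SMD (solvation model based on density) continuum model of toluene at B3LYP-D3(BJ)/def2-SVP, in electronic energy, raises the barrier, counted from the separated molecules, by 1.5 kcal/mol. Going from the gas phase to a conductor-like polarizable continuum model of acetonitrile at B3LYP-D3(BJ)/def2-SVP, in electronic energy, raises the barrier, counted from the separated molecules, by 2.4 kcal/mol, and going from the gas phase to the SMD (solvation model based on density) continuum model of acetonitrile at B3LYP-D3(BJ)/def2-SVP, in electronic energy, raises the barrier, counted from the separated molecules, by 1.9 kcal/mol.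

There remains the place where the step leads. The path has a -54.4 kcal/mol reaction energy in electronic energy between the minima at the two ends of the path at B3LYP-D3(BJ)/def2-SVP in the gas phase. The path also has a -46.2 kcal/mol reaction energy in electronic energy between the minima at the two ends of the path at ωB97M-V/def2-TZVP//B3LYP-D3(BJ)/def2-SVP in the gas phase. The step shows a -50.9 kcal/mol reaction energy in electronic energy between the separate, relaxed molecules of the two sides at ωB97M-V/def2-TZVP//B3LYP-D3(BJ)/def2-SVP in the gas phase. The blind forecast of -38.0 kcal/mol for the reaction energy in electronic energy between the separate, relaxed molecules of the two sides at ωB97M-V/def2-TZVP//B3LYP-D3(BJ)/def2-SVP in the gas phase came out 12.9 kcal/mol too high.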